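Look at what the forecaster had in hand: the structures, the bonds that change, the level and the medium. It had no number of the calculation, no length, no energy and no charge. You sit in the same seat at the start, so let us read the drawing together. The step is `C=CC[N:5]=[N+:3]=[N-:6].COC(=O)[C:1]#[C:4]C(F)(F)F>>C=CC[n:5]1[n:3][n:6][c:1](C(=O)OC)[c:4]1C(F)(F)F`. The step drawn here, read from left to right, is a 1,3-dipolar cycloaddition of an azide to an alkyne. Partner A is `C=CC[N:5]=[N+:3]=[N-:6]`, which bears N3, N5 and N6, and partner B is `COC(=O)[C:1]#[C:4]C(F)(F)F`, which bears C1 and C4.

What can you read off the drawing? In partner A a chain of three nitrogens runs from N5 through N3 to N6, and N5 carries the allyl group. N3 bears the formal positive charge and N6 the formal negative charge. In partner B a triple bond joins C1 and C4. C1 carries the ester group and C4 the trifluoromethyl group. Two bonds form, N5-C4 and N6-C1, and they close a ring of five atoms: N5, N3, N6, C1 and C4. The drawing tells you nothing about how long those two bonds are at the saddle point, or how high the climb to it is. Those are the things the forecaster had to estimate.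

So what did it make of the structures? The forecaster reasoned that the ester and the trifluoromethyl group would both withdraw electrons from the alkyne. It reasoned that the azide would donate into the low-lying empty orbital of the alkyne, and that this would make partner B a good partner. The forecaster mistook N6 for the more nucleophilic end of the azide, which is in fact the substituted nitrogen, N5. It thought that the alkyne would direct such an end toward C4 and not toward C1. With N6 taken for that end, the match seemed imperfect, and that should raise the barrier somewhat. The forecaster inferred its barrier from the good partner and the supposedly imperfect match. Both forming bonds should stand well above their final lengths at the saddle point. N6-C1 was expected to be the shorter of the two, on the mistaken grounds that N6 should be the more reactive nitrogen and the ester should polarize the orbital on C1; in fact N5 is the more nucleophilic end, and the ester polarizes the empty orbital toward the far carbon, C4. N5-C4 was expected to be the longer, since N5 was wrongly taken for the less nucleophilic nitrogen and since the trifluoromethyl group should screen C4. The forecaster reasoned that two bonds in part made would keep the saddle point central on the path.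

Now open the calculation. What do the forming bonds look like at the saddle point? In the optimised structure you find an N5-C4 distance of 2.07 Å at the transition state. The forecast of 2.28 Å for N5-C4 proved 0.21 Å too long. And the other forming bond? The same structure has an N6-C1 distance of 2.29 Å. The forecast of 2.18 Å for N6-C1 proved 0.11 Å too short, which counts as a hit. Where do these two distances finish? The path closes on an N5-C4 distance of 1.36 Å at the product end of the path and an N6-C1 distance of 1.36 Å.

How far has each bond come? By bond order is meant the Wiberg bond order in the IAO basis, by charge the IAO charge, at B3LYP-D3(BJ)/def2-SVP. The saddle point has N5-C4 with a bond order of 0.33 at the transition state and N6-C1 with a bond order of 0.25. N5-C4 has covered 25% of the way to its product bond order, and N6-C1 has covered 18% of the way to its product bond order. What about the bonds inside the partners? There the structure has N5-N3 with a bond order of 1.46, N3-N6 with a bond order of 2.17 and C4-C1 with a bond order of 2.42. Along the path the bonds change in one stage. On average the two forming bonds stand at 22% of their change in bond order at the transition state. Where on the path does that put the saddle point? The blind forecast that the transition state would be central does not hold: the saddle point is early.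

That leaves the energy. Here the level is ωB97M-V/def2-TZVP//B3LYP-D3(BJ)/def2-SVP in the gas phase, energies are told in electronic energy and a barrier is measured from the separated molecules, save where something else is named. How do the two ends of the path compare? The step has a reaction energy of -80.6 kcal/mol between the separate, relaxed molecules of the two sides, in electronic energy at ωB97M-V/def2-TZVP//B3LYP-D3(BJ)/def2-SVP in the gas phase. And the climb? Take the saddle point apart into the two distortions and the interaction between the partners. The 15.5 kcal/mol of electronic energy to distort partner A, the 9.0 kcal/mol of electronic energy to distort partner B and the electronic interaction energy of -18.7 kcal/mol between them add up to the barrier of 5.8 kcal/mol in electronic energy above the separated molecules at B3LYP-D3(BJ)/def2-SVP in the gas phase. The climb that concerns this case comes out as a barrier of 11.5 kcal/mol above the separated molecules, in electronic energy at ωB97M-V/def2-TZVP//B3LYP-D3(BJ)/def2-SVP in the gas phase. The blind forecast of 17.0 kcal/mol for the barrier in electronic energy above the separated molecules at ωB97M-V/def2-TZVP//B3LYP-D3(BJ)/def2-SVP in the gas phase proved 5.5 kcal/mol too high.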